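Question: for the ring contraction `C[c:5]1[nH][c:4](=O)[n:9](N)[c:8]1C>>C[C@@:5]1(/[C:8](C)=[N:9]/N)N[C:4]1=O`, how high is the barrier, and how much does that number move when the level of theory is changed?

Answer. One bond has to be made and one broken: C4-C5 forms and N9-C4 breaks. In the reactant `C[c:5]1[nH][c:4](=O)[n:9](N)[c:8]1C` the carbonyl carbon C4 is bonded to the ring nitrogen N9, which carries the amino group, and to the nitrogen that bears a hydrogen. C5 and C8 are the two ring carbons that each carry a methyl group. In the product `C[C@@:5]1(/[C:8](C)=[N:9]/N)N[C:4]1=O` C4 has left N9 and is attached to C5, so C4, C5 and the nitrogen with the hydrogen make up a three-membered ring. N9-C8 rises to a double bond, and C8-C5 drops to a single bond. At the saddle point the reacting atoms C4, C5, C8 and N9 form a ring of four atoms.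

The saddle point and the minima on both sides of it were optimised at B3LYP-D3(BJ)/def2-SVP in the gas phase; every other level is a single point on those geometries. The convention comes before any energy: unless something else is named, an energy here is an electronic energy at B3LYP-D3(BJ)/def2-SVP in the gas phase, and a barrier is counted from the minimum at the reactant end of the path.

How high is the climb at the level of the geometries? The calculation finds a barrier of 82.9 kcal/mol in electronic energy above the minimum at the reactant end of the path at B3LYP-D3(BJ)/def2-SVP in the gas phase. What remains of it when the dispersion term is left out? The single points yield a barrier of 82.7 kcal/mol in electronic energy above the minimum at the reactant end of the path at B3LYP/def2-SVP//B3LYP-D3(BJ)/def2-SVP in the gas phase. On the dispersion term itself, at B3LYP-D3(BJ)/def2-SVP, in electronic energy, the D3(BJ) dispersion term moves the barrier, counted from the minimum at the reactant end of the path, by 0.2 kcal/mol, which counts as about the same. What does the third level make of the same saddle point? There the step has a barrier of 86.6 kcal/mol in electronic energy above the minimum at the reactant end of the path at ωB97M-V/def2-TZVP//B3LYP-D3(BJ)/def2-SVP in the gas phase. As for the shift against the level of the geometries, going from B3LYP-D3(BJ)/def2-SVP to ωB97M-V/def2-TZVP//B3LYP-D3(BJ)/def2-SVP, in electronic energy in the gas phase, raises the barrier, counted from the minimum at the reactant end of the path, by 3.7 kcal/mol.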